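In `C[C:1](=[CH2:3])[C:4](c1ccccc1)=[N+:2]=[N-:8]>>C[C:1]1=[C:4](c2ccccc2)[N:2]=[N:8][CH2:3]1` the one bond to be made is C3-N8, and the drawn orders of C3-C1, C1-C4 and C4-N2 have to change. As drawn, from left to right, this step is a 1,5-electrocyclisation of a vinyldiazo compound to a 3H-pyrazole. The reactant `[CH2:3]=[C:1](C)[C:4](=[N+:2]=[N-:8])c1ccccc1` carries two unsaturated units on neighbouring carbons, joined by the single bond C1-C4. C1 bears a methyl group and is double-bonded to the terminal methylene carbon C3. C4 bears a phenyl group and the diazo unit, in which the inner nitrogen N2 has a formal positive charge and the terminal nitrogen N8 a formal negative charge. The atoms C3, C1, C4, N2 and N8 form a chain of five, and the new bond C3-N8 joins its two ends. C3-C1 and C4-N2 drop to single bonds and C1-C4 rises to a double bond. In the product `C[C:1]1=[C:4](c2ccccc2)[N:2]=[N:8][CH2:3]1` a five-membered ring is new: C3 is now a ring methylene bound to N8 and C1, the two nitrogens stand side by side in the ring, and both are formally neutral. Gas phase, electronic energies, barriers from the reactant at its lowest located minimum; the geometries come from B3LYP-D3(BJ)/def2-SVP. From B3LYP-D3(BJ)/def2-SVP to ωB97M-V/def2-TZVP this step's barrier goes from 23.9 kcal/mol to 24.8 kcal/mol: by +0.9 kcal/mol. The class's own record, 65 steps computed alike: a median move of +0.7 kcal/mol, eight of ten from -0.4 kcal/mol to +1.1 kcal/mol: this step lies inside that span. The class's median move, +0.7 kcal/mol, is smaller than the allowance, so it is the allowance that counts; the barrier at ωB97M-V/def2-TZVP of a next step computed alike is estimated by its barrier at B3LYP-D3(BJ)/def2-SVP with the class's median added, give or take 1.1 kcal/mol: eight of ten or more of the counted steps lay inside. With nothing added this step's barriers at B3LYP-D3(BJ)/def2-SVP and at ωB97M-V/def2-TZVP lie 0.9 kcal/mol apart; adding the median gives 24.6 kcal/mol and leaves 0.2 kcal/mol: within the allowance. This step is one of the 65 steps counted.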